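In the substrate `c1cc(sc1)-c1c(C)c2c([nH]c(CCc3ccc(cc3)F)n2)[n:1]c1`, N1 is the ring nitrogen of a six-membered ring fused to a five-membered ring. One neighbour of N1 is a ring carbon bearing hydrogen; the next carbon round the ring carries a thiophene ring, and a methyl group sits on the carbon beyond that. The other neighbour of N1 is a fusion carbon, which is also bonded to the hydrogen-bearing nitrogen of the five-membered ring. A fluorophenylethyl chain stands on the carbon between the two nitrogens of that ring. In the fluorobenzyl bromide `Fc1ccc(cc1)[CH2:8][Br:3]`, C8 is a methylene carbon carrying Br3 and a fluorophenyl ring. The product side holds `c1ccsc1-c1c[n+:1](c2c(nc(CCc3ccc(F)cc3)[nH]2)c1C)[CH2:8]c1ccc(cc1)F` and `[Br-:3]`. As drawn, the step is an SN2 attack on an alkyl halide by a pyridine-type nitrogen. N1-C8 forms and C8-Br3 breaks, and N1 carries a positive formal charge in the product.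

How long are these two bonds at the transition state? The calculation shows a C8-Br3 distance of 1.97 Å at the start of the path and N1-C8 measuring 1.49 Å at the path's product end. The two changing bonds then appear as N1-C8 at 1.99 Å and C8-Br3 at 2.59 Å in the transition structure, with N1-C8-Br3 at 150° at the transition state. For the next question, the charges and the Wiberg bond orders were computed with GFN2-xTB. How far has each bond changed? The computed structure has N1-C8 with a bond order of 0.33 in the transition state and C8-Br3 with a bond order of 0.45. Which partner gives up electrons? The substrate has given up charge at the transition state, and the fluorobenzyl bromide has taken up charge at the transition state.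

How high does the energy climb? Behind both geometries and energies stands OrbMol v2, which is a neural network potential. For the energy, the scale is gas-phase electronic energy, from the partners' complex, save where noted. For this step the calculation shows a barrier of 31.0 kcal/mol. The barrier is that of a single initial conformer. The potential approximates ωB97M-V/def2-TZVPD.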